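Take the drawing in front of you: `N#Cc1cccc([N:2]=[N+:4]=[N-:5])c1.N#C[C:3]#[C:8]C#N>>N#Cc1cccc(-[n:2]2[n:4][n:5][c:8](C#N)[c:3]2C#N)c1`. What sits on the reacting atoms? C3 and C8 are the two carbons of the triple bond, and each carries a cyano group. N2, the substituted end of the azide, carries a 3-cyanophenyl ring. Now swap that ring for an ethyl group, and you have the other member of the pair, `CC[N:2]=[N+:4]=[N-:5]`. The one change stands directly on a reacting atom. N2-C3 forms at that atom, and N5-C8 forms at the other end of the azide. The drawn product holds a five-membered ring.

What would you expect from the structures alone? The forecaster judged the alkyne with its two cyano groups to be strongly electron-poor. It reasoned that electron density on N2 and N5 should lower the barrier. Ethyl would leave those nitrogens relatively electron-rich. The aryl ring should draw their density away, and the cyano group on it should pull out still more. The forecaster expected the ethyl member to have the lower barrier, and it also guessed a size for the gap.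

Unless something else is named, an energy here is an electronic energy at ωB97M-V/def2-TZVP on geometries from B3LYP-D3(BJ)/def2-SVP in the gas phase and a barrier is counted from the separated molecules. As to the order of the two members, the blind forecast that the ethyl member would have the lower barrier holds: the barrier in electronic energy above the separated molecules at ωB97M-V/def2-TZVP//B3LYP-D3(BJ)/def2-SVP in the gas phase for the ethyl member, 13.2 kcal/mol, is lower than that for the 3-cyanophenyl member, 17.6 kcal/mol. The blind forecast of 2.0 kcal/mol for the gap by which the ethyl member would lie below the other, both barriers taken in electronic energy above the separated molecules at ωB97M-V/def2-TZVP//B3LYP-D3(BJ)/def2-SVP in the gas phase, came out 2.4 kcal/mol too small. For the pair as computed, the barrier in electronic energy above the separated molecules at ωB97M-V/def2-TZVP//B3LYP-D3(BJ)/def2-SVP in the gas phase of the 3-cyanophenyl member lies 4.4 kcal/mol above that of the ethyl member.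

Now you look at each transition state. The change sits on N2. How long is N2-C3, the bond on that very atom? In the optimised structures, N2-C3 at the transition state of the ethyl member, 2.07 Å, is shorter than that bond at the transition state of the 3-cyanophenyl member, 2.13 Å. And N5-C8, at the other end of the azide? Here N5-C8 at the transition state of the ethyl member, 2.26 Å, is longer than that bond at the transition state of the 3-cyanophenyl member, 2.15 Å.

Next come the bond orders: bond orders are Wiberg bond orders in the IAO basis, at B3LYP-D3(BJ)/def2-SVP. How far have the forming bonds come? The mean share of their change in bond order that the two forming bonds have made at the transition state of the ethyl member, 22%, and that at the transition state of the 3-cyanophenyl member, 24%, are about the same, and the transition state is early in both members. How evenly do they change? For the aryl member, at the transition state of the 3-cyanophenyl member, N2-C3 and N5-C8 are about equally far along. Across the pair, the synchronicity at the transition state of the 3-cyanophenyl member, 0.98, is larger than that at the transition state of the ethyl member, 0.87.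

Where does the step end? The calculation finds that the reaction energy in electronic energy between the separate, relaxed molecules of the two sides at ωB97M-V/def2-TZVP//B3LYP-D3(BJ)/def2-SVP in the gas phase for the ethyl member, -77.2 kcal/mol, is lower than that for the 3-cyanophenyl member, -69.0 kcal/mol. How far do the barriers hang on the level? Taken from the geometry calculation, the barrier in electronic energy above the separated molecules at B3LYP-D3(BJ)/def2-SVP in the gas phase for the 3-cyanophenyl member, 13.8 kcal/mol, is higher than that for the ethyl member, 9.6 kcal/mol.

Does the N5-C8 distance go with the barrier in this pair?

In this pair the lower barrier in electronic energy above the separated molecules at ωB97M-V/def2-TZVP//B3LYP-D3(BJ)/def2-SVP in the gas phase goes with the longer N5-C8 distance at the transition state.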